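Let us put the two partners on the board: `C1CC1[N+:6](=[CH2:5])[O-:7]` and `Brc1ccc([C:4]#[CH:1])cc1`. On the left, the carbon end C5 carries two hydrogens and a double bond to N6. N6 also holds O7 and the cyclopropyl ring, which sits on neither of the two reacting ends. On the right, C1 carries one hydrogen, C4 carries the para-bromophenyl ring, and a triple bond joins them.

The left molecule offers the ends C5 and O7, and the right one offers C1 and C4. They can pair in two ways. On the substituted carbon at oxygen path, C5-C1 forms and O7-C4 forms: `C1CC1[N+:6](=[CH2:5])[O-:7].Brc1ccc([C:4]#[CH:1])cc1>>Brc1ccc([C:4]2=[CH:1][CH2:5][N:6](C3CC3)[O:7]2)cc1`. On the substituted carbon at carbon path, C5-C4 forms and O7-C1 forms, and the product is `Brc1ccc([C:4]2=[CH:1][O:7][N:6](C3CC3)[CH2:5]2)cc1`. Either way, a five-membered ring closes through C5, N6, O7, C1 and C4, and C5-N6 drops to a single bond while C1-C4 drops to a double bond.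

What would one expect from the drawings alone? The forecaster reasoned that C5 would build its carbon-carbon bond further than the oxygen end would build its own. The forecaster argued that the aryl ring on C4 would be pressed against the rest of the framework if C4 met C5. It reasoned that joining C5 to C1 would leave the aryl group at the looser oxygen end. The forecaster pictured C1 as the more electrophilic carbon, a good match for C5, which it mistook for the nucleophilic end; in a nitrone like this one, that end is the oxygen. It thought that O7 would pair well with C4, where the ring should stabilise positive character. The forecaster judged that the bromine would be too remote to overturn this. The forecaster expected that the substituted carbon at oxygen path would have the lower barrier, and it guessed a size for the gap between the two.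

Unless the sentence names something else, read every energy as electronic energy at ωB97M-V/def2-TZVP on geometries from B3LYP-D3(BJ)/def2-SVP in the gas phase and every barrier as measured from the separated molecules. We begin with the order of the two paths. The blind forecast that the substituted carbon at oxygen path would have the lower barrier holds: the barrier in electronic energy above the separated molecules at ωB97M-V/def2-TZVP//B3LYP-D3(BJ)/def2-SVP in the gas phase on the substituted carbon at carbon path, 14.5 kcal/mol, is higher than that on the substituted carbon at oxygen path, 12.8 kcal/mol. Then the size of the gap: the blind forecast of 2.0 kcal/mol for the gap by which the substituted carbon at oxygen path would lie below the other, both barriers taken in electronic energy above the separated molecules at ωB97M-V/def2-TZVP//B3LYP-D3(BJ)/def2-SVP in the gas phase, came out 0.3 kcal/mol too large, which counts as a hit.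

Let us now follow each path to its saddle point and see how the new bonds stand there. By bond order is meant the Wiberg bond order in the IAO basis, at B3LYP-D3(BJ)/def2-SVP. We take the substituted carbon at oxygen path to its transition state. C5-C1 stands at 40% of its change in bond order at the transition state of the substituted carbon at oxygen path, and O7-C4 stands at 21% of its change in bond order. C5-C1 is further along than O7-C4 at the transition state of the substituted carbon at oxygen path.

Now we draw the other pairing. C5-C4 stands at 33% of its change in bond order at the transition state of the substituted carbon at carbon path, and O7-C1 stands at 32% of its change in bond order. At the transition state of the substituted carbon at carbon path, C5-C4 and O7-C1 are about equally far along.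

With both saddle points on the board, we can weigh the pair. The substituted carbon at oxygen path is favoured over the substituted carbon at carbon path, of the paths computed, and the barrier in electronic energy above the separated molecules at ωB97M-V/def2-TZVP//B3LYP-D3(BJ)/def2-SVP in the gas phase of the substituted carbon at carbon path lies 1.7 kcal/mol above that of the substituted carbon at oxygen path.

What sets the two transition states apart? We look at overall progress in the forming bonds: the mean share of their change in bond order that the two forming bonds have made at the transition state of the substituted carbon at oxygen path, 30%, and that at the transition state of the substituted carbon at carbon path, 32%, are about the same. And the balance between the two forming bonds? The synchronicity at the transition state of the substituted carbon at carbon path, 0.98, is larger than that at the transition state of the substituted carbon at oxygen path, 0.69. As for the position along the path, the transition state is early in both paths.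

Now we go on to the two products. The reaction energy in electronic energy between the separate, relaxed molecules of the two sides at ωB97M-V/def2-TZVP//B3LYP-D3(BJ)/def2-SVP in the gas phase on the substituted carbon at oxygen path, -52.5 kcal/mol, is lower than that on the substituted carbon at carbon path, -50.7 kcal/mol. Finally, we read the barriers at the level used for the geometries: the barrier in electronic energy above the separated molecules at B3LYP-D3(BJ)/def2-SVP in the gas phase on the substituted carbon at oxygen path, 6.8 kcal/mol, is lower than that on the substituted carbon at carbon path, 10.1 kcal/mol.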